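Nothing here is taken on trust, so begin with what is drawn: `COC(=O)C[C:4]#[N+:6][S-:3].c1coc([CH:8]=[CH2:9])c1>>COC(=O)C[C:4]1=[N:6][S:3][CH2:9][C@H:8]1c1ccco1`. Read the left side atom by atom. C4 carries a methylene group, and that methylene group carries the methyl ester, so the ester stands one carbon away from the reacting carbon. C4 is tied by a triple bond to N6, which bears the positive charge, and N6 is bonded to S3, which bears the negative charge. S3 has no other neighbour. In the second partner, C8 and C9 are the two carbons of the vinyl group. C8 holds one hydrogen and sits directly on the furan ring, at the ring carbon next to the ring oxygen. C9 is the terminal methylene end and holds two hydrogens.

As drawn, from left to right, this step is a 1,3-dipolar cycloaddition of a nitrile sulfide to an alkene.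

What must change can be read from the right side. C4-C8 forms, and S3-C9 forms. C8-C9 drops to a single bond. C4-N6 is drawn triple on the left and double on the right. The ester side chain stays on C4 and the furan ring stays on C8. The product as drawn contains a five-membered ring.

Energies and distances lie beyond the drawing; for those the calculation must speak. Energies are given in electronic energy at B3LYP-D3(BJ)/def2-SVP in the gas phase, unless something else is named, and a barrier is counted from the complex of the two partners. By bond order is meant the Wiberg bond order in the IAO basis, by charge the IAO charge.

Start with the atoms that have to meet, C4 with C8 and S3 with C9. How far apart are they part-way up the climb? 25% into the stretch of the path in which the bonds change, the electronic energy at B3LYP-D3(BJ)/def2-SVP in the gas phase stands at 8.1 kcal/mol above the complex of the two partners; C4-C8 is 2.50 Å long (bond order 0.11), S3-C9 is 2.75 Å long (0.16).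

Where does the transition state lie? The transition state lies at 43% of the stretch of the path in which the bonds change. Is that early or late, judged by the bonds themselves? Judged by how far the bond changes have come, the transition state is early.

How high is that saddle point? The calculation gives a barrier in electronic energy above the complex of the two partners at B3LYP-D3(BJ)/def2-SVP in the gas phase that comes to 10.7 kcal/mol. Beside it stands a barrier in electronic energy above the complex of the two partners at ωB97M-V/def2-TZVP//B3LYP-D3(BJ)/def2-SVP in the gas phase that comes to 12.7 kcal/mol. The path has a single stage.

Back to the two pairs of atoms, then. How long are C4-C8 and S3-C9 at the far end of that stretch? 99% into the stretch of the path in which the bonds change, the electronic energy at B3LYP-D3(BJ)/def2-SVP in the gas phase stands at 23.5 kcal/mol below the complex of the two partners; C4-C8 is 1.60 Å long (bond order 0.91), S3-C9 is 2.09 Å long (0.90). At 99% of that stretch the path is not yet at its end: the energy there lies 9.5 kcal/mol above the minimum at the product end of the path. The step as a whole carries a reaction energy in electronic energy between the minima at the two ends of the path at B3LYP-D3(BJ)/def2-SVP in the gas phase that comes to -33.0 kcal/mol. For steps of this kind the more reliable ωB97M-V/def2-TZVP puts the reaction energy about 10 kcal/mol lower than B3LYP-D3(BJ)/def2-SVP does, which would make it about -43 kcal/mol for this step.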